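Which bonds have to be made and broken in `COCc1cccc([C:6]2=[CH:3][C:2](=[O:9])[C:8](=[O:4])[O:5]2)c1>>COCc1cccc([C:6]([CH:3]=[C:2]=[O:9])=[O:5])c1.[C-:8]#[O+:4]`?

Two bonds break, O5-C8 and C8-C2, and no bond forms between atoms that were apart. The step drawn here, read from left to right, is a loss of carbon monoxide from a furan-2,3-dione to an alpha-oxoketene.

Let us take the reactant slowly. It is a five-membered ring of O5, C6, C3, C2 and C8. C8 is a carbonyl carbon bearing O4, and it is bound to the ring oxygen O5 and to C2, so the ring is a cyclic ester at that carbon. C2 is a ketone carbon bearing O9, which places two carbonyl groups side by side. C3 carries the one hydrogen of the ring and a double bond to C6. C6 is bound to O5 and carries the aryl group, a benzene ring with a methoxymethyl group meta to C6.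

Now look at the products. C8 and O4 leave as a molecule of their own, with C8-O4 drawn as a triple bond, a negative formal charge on C8 and a positive one on O4. The other product is an open chain of O5, C6, C3, C2 and O9. O5-C6 rises to a double bond, giving a ketone carbonyl at C6, next to the aryl group. C3-C6 drops to a single bond. C2-C3 rises to a double bond, and C2 ends with two neighbours, C3 and O9, each joined to it by a double bond.

The level is B3LYP-D3(BJ)/def2-SVP throughout, and the kind of energy is electronic; every barrier is taken from the reactant at its lowest located minimum; every structure stays as optimised in the gas phase; a solvent model changes the energy alone. From the gas phase to a conductor-like polarizable continuum model of toluene this step's barrier goes from 28.6 kcal/mol to 30.5 kcal/mol: a change of +1.9 kcal/mol. Across the 368 steps counted in this class, the median of the shifts is +1.7 kcal/mol, and +0.9 kcal/mol to +2.0 kcal/mol is the span of eight in ten; this step is one of the counted; it lies within that span. As for a further step of this class, the class's rule gives that step's barrier in the conductor-like model of toluene as the one in the gas phase plus 1.7 kcal/mol, the margin being 0.8 kcal/mol, the farthest that the span runs from its median; the margin tells how well the one medium's barrier can stand in for the other's, nothing on the continuum model's accuracy. With this step's own numbers the rule reads 28.6 kcal/mol plus 1.7 kcal/mol, or 30.3 kcal/mol; computed in the conductor-like model of toluene, the barrier is 30.5 kcal/mol, a distance of 0.2 kcal/mol, inside the margin; without the 1.7 kcal/mol of the rule the gap is 1.9 kcal/mol.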